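`C/[C:9](=[N:2]/O)[C:6](=O)[C:7](C)(C)[NH2:8]`

C7 carries two methyl groups and the amino nitrogen N8, and it is bonded to the carbonyl carbon C6. On the other side of C6 stands C9, which bears a methyl group and a double bond to N2; N2 carries a hydroxyl group. H8 is one of the two hydrogens on N8. The step as drawn is `C/[C:9](=[N:2]/O)[C:6](=O)[C:7](C)(C)[NH2:8]>>C[C:7](C)=[NH:8].C[C:9]([NH:2]O)=[C:6]=O`.

Reading the two sides against each other, N8-H8 breaks and N2-H8 forms, so the hydrogen passes from one nitrogen to the other. C7-C6 breaks as well, and the molecule comes apart into two fragments. C7-N8 rises to a double bond, C6-C9 rises to a double bond, and C9-N2 drops to a single bond. One product has C7 doubly bonded to N8 and still carrying its two methyl groups; in the other, C9 is doubly bonded to C6, which keeps its oxygen, and N2 holds the former H8 beside its hydroxyl group. At the saddle point the reacting atoms form a ring of six atoms.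

This saddle point and the minima on both sides were optimised at B3LYP-D3(BJ)/def2-SVP, in the gas phase. Every other level here is a single point on those geometries. What does a change of level do to the barrier of this step, and how high is that barrier at each level? Barriers are counted from the minimum at the reactant end of the path; unless something else is named they are given in electronic energy, in the gas phase, at B3LYP-D3(BJ)/def2-SVP.

The single points come one at a time. What does the first of them do to the barrier? Set against B3LYP-D3(BJ)/def2-SVP, B3LYP/def2-SVP//B3LYP-D3(BJ)/def2-SVP moves the barrier, counted from the minimum at the reactant end of the path, by 0.9 kcal/mol, which counts as about the same, both in electronic energy in the gas phase.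

The second single point has its turn now. What does going there do to the same barrier? Set against B3LYP-D3(BJ)/def2-SVP, M06-2X/def2-TZVP//B3LYP-D3(BJ)/def2-SVP raises the barrier, counted from the minimum at the reactant end of the path, by 7.2 kcal/mol, both in electronic energy in the gas phase.

With the shifts settled, what are the barriers themselves? On the geometries optimised at B3LYP-D3(BJ)/def2-SVP, the saddle point's and those of the minima on both sides, the barrier in electronic energy above the minimum at the reactant end of the path in the gas phase comes to 50.4 kcal/mol at B3LYP-D3(BJ)/def2-SVP, 51.4 kcal/mol at B3LYP/def2-SVP and 57.7 kcal/mol at M06-2X/def2-TZVP.

One question remains: how large is the energy between the two ends of the path, from the reactant minimum to the minimum that holds the two products? The step comes out with a 30.9 kcal/mol reaction energy in electronic energy between the minima at the two ends of the path at B3LYP-D3(BJ)/def2-SVP in the gas phase. Next comes a 27.9 kcal/mol reaction energy in electronic energy between the minima at the two ends of the path at B3LYP/def2-SVP//B3LYP-D3(BJ)/def2-SVP in the gas phase. The third figure is a 32.0 kcal/mol reaction energy in electronic energy between the minima at the two ends of the path at M06-2X/def2-TZVP//B3LYP-D3(BJ)/def2-SVP in the gas phase.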